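`CC(C)O[C:9](=[O:8])[CH:10]=[C:1]=[O:6].CCC[CH:5]=[O:7]>>CCC[C@@H:5]1[O:8][C:9](OC(C)C)=[CH:10][C:1](=[O:6])[O:7]1`

`CC(C)O[C:9](=[O:8])[CH:10]=[C:1]=[O:6].CC(=O)OC[CH:5]=[O:7]>>CC(=O)OC[C@H:5]1[O:8][C:9](OC(C)C)=[CH:10][C:1](=[O:6])[O:7]1`

One class holds both reactions shown: taken from left to right as drawn, either one is a [4+2] cycloaddition of an alpha-oxoketene with a carbonyl compound to a 1,3-dioxin-4-one.

The single change is on the aldehyde: the propyl member has a propyl group on C5, and the acetoxymethyl member has an acetoxymethyl group there. The left-hand side of each reaction holds two molecules, the alpha-oxoketene and the aldehyde, and the alpha-oxoketene is the same molecule in both members. Its chain runs from the ester carbon C9, which carries the carbonyl oxygen O8, through C10 to C1, and C1 ends in O6. The aldehyde brings C5 and its carbonyl oxygen O7.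

The right-hand side of each reaction holds one molecule, a six-membered ring of C5, O8, C9, C10, C1 and O7. Two bonds form in both members, O8-C5 and C1-O7. No pair of atoms bonded on the left-hand side is parted on the right-hand side. O8-C9 drops to a single bond, C10-C1 drops to a single bond, C5-O7 drops to a single bond, and C9-C10 rises to a double bond.

The changed group stands directly on C5, an atom whose bonds change. On the left-hand side C5 is the aldehyde carbon, and on the right-hand side it is the ring carbon between O7 and O8. In the acetoxymethyl member, a methylene carbon joins the group to C5, and the acetoxy oxygen lies one atom further off.

For both members the reaction energy is taken between the separate, relaxed molecules of the two sides, right-hand side less left-hand side; the same structures, optimised at B3LYP-D3(BJ)/def2-SVP, are used for both kinds of energy, and the harmonic frequencies come from that level; only the kind of energy changes; level and medium stay B3LYP-D3(BJ)/def2-SVP and the gas phase; lower means more negative or less positive, and a lower member is named only where the two differ by more than 1.0 kcal/mol; free energy is meant at 298.15 K, with each molecule as an ideal gas at 1 atm; two molecules end as one in both reactions: translation and rotation are given up for vibration, a loss of entropy that the free energy counts and the electronic energy does not.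

The reaction energies in electronic energy are -19.6 kcal/mol (the propyl member) and -22.9 kcal/mol (the acetoxymethyl member): a difference of 3.3 kcal/mol, and the acetoxymethyl member lies lower.

In free energy, -0.3 kcal/mol is computed as the reaction energy of the propyl member, -3.9 kcal/mol as that of the acetoxymethyl member; the two differ by 3.6 kcal/mol, with the acetoxymethyl member the lower.

The difference, the acetoxymethyl member's reaction energy less the propyl member's, is what a formal exchange would cost or give: the acetoxymethyl member's reaction forwards together with the propyl member's backwards.

The shifts from electronic energy to free energy are +19.3 kcal/mol (the propyl member) and +19.0 kcal/mol (the acetoxymethyl member); that takes the difference from -3.3 kcal/mol to -3.6 kcal/mol: a change of 0.3 kcal/mol.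

The count for this class covers 824 pairs built from 468 reactions: the median shift of a reaction energy is 19.7 kcal/mol in size, the median change of a difference 0.4 kcal/mol; eight in ten differences change by 0.8 kcal/mol or less; a lower member is named in electronic energy in 551 pairs; in free energy that member stays lower in 498, gives way in 3, and the call is too close in 50; that count includes this pair.

For a pair of the class that was not counted, estimate the difference in free energy by the one in electronic energy; eight times out of ten the two lie within 0.8 kcal/mol; the lower member stays the lower in 498 of 551 pairs that can be ranked; single reaction energies are shifted at least twice as much, 19.7 kcal/mol against 0.4 kcal/mol in the median; the 0.8 kcal/mol reflects how the differences scatter, not how accurate the harmonic treatment is.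

The rule, applied to this pair, misses by 0.3 kcal/mol, within the 0.8 kcal/mol allowed; the acetoxymethyl member stays the lower member, in electronic energy and in free energy.

How often such an estimate holds was counted on some computed cases of the class; for further cases it may hold less often.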